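`c1ccc(-[c:7]2nc[cH:6][n:3][n:2]2)cc1.C1CC1[C:1]#[CH:8]`

The triazine is a six-membered ring in which a phenyl group sits on C7, and C7 is bonded to N2. N2 is bonded to N3, N3 to C6, and C6 carries a hydrogen. The remaining ring atoms, a nitrogen and a carbon, link C7 to C6. The alkyne has two reacting carbons: C1 bears a cyclopropyl group and C8 bears a hydrogen. The reaction as drawn is `c1ccc(-[c:7]2nc[cH:6][n:3][n:2]2)cc1.C1CC1[C:1]#[CH:8]>>c1ccc(-[c:7]2nc[cH:6][c:1](C3CC3)[cH:8]2)cc1.[N:3]#[N:2]`. As drawn, from left to right, this step is a Diels-Alder reaction of a triazine or pyridazine with an alkyne in which dinitrogen leaves in the same kinetic step. From the saddle point the path followed at this level leads down to the aromatic ring and N2 and passes the bicyclic adduct's geometry without stopping at a minimum.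

The drawing pairs C7 with C8 and C6 with C1. Two bonds form, C7-C8 and C6-C1, and two break, C7-N2 and N3-C6, while N2 and N3 leave as dinitrogen. The six-membered ring left behind is a pyridine with the phenyl group on C7 and the cyclopropyl group on C1.

The forecaster reasoned that a simple alkyl alkyne would be a weak partner for this kind of reaction. It thought alkynes poorer partners than alkenes. The forecaster expected the barrier to reflect this weakness. The forecaster expected two large gains for the whole step, namely new carbon-carbon bonds in a pyridine ring and the release of dinitrogen. It judged the loss of the triazine ring a small cost against these.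

As a convention for what follows, barriers are counted from the separated molecules; unless something else is named they are given in electronic energy, in the gas phase, at ωB97M-V/def2-TZVP//B3LYP-D3(BJ)/def2-SVP. The calculation gives a barrier in electronic energy above the separated molecules at ωB97M-V/def2-TZVP//B3LYP-D3(BJ)/def2-SVP in the gas phase that comes to 23.3 kcal/mol. The blind forecast of 28.0 kcal/mol for the barrier in electronic energy above the separated molecules at ωB97M-V/def2-TZVP//B3LYP-D3(BJ)/def2-SVP in the gas phase lies 4.7 kcal/mol over the calculated value.

The same saddle point carries other numbers once the bare electronic energy gives way to other kinds of energy. Next comes a barrier in electronic energy with zero-point energy above the separated molecules at ωB97M-V/def2-TZVP//B3LYP-D3(BJ)/def2-SVP in the gas phase that comes to 23.8 kcal/mol. The enthalpy of activation is the difference in enthalpy between the saddle point and the starting molecules: the electronic energy difference plus the zero-point and thermal terms. Its value appears as a barrier in enthalpy above the separated molecules at ωB97M-V/def2-TZVP//B3LYP-D3(BJ)/def2-SVP in the gas phase that comes to 23.4 kcal/mol. Free energy opens with a barrier in free energy (harmonic, 1 atm) above the separated molecules at ωB97M-V/def2-TZVP//B3LYP-D3(BJ)/def2-SVP in the gas phase that comes to 36.7 kcal/mol. The Grimme treatment of low modes brings a barrier in free energy (low modes after Grimme, 1 atm) above the separated molecules at ωB97M-V/def2-TZVP//B3LYP-D3(BJ)/def2-SVP in the gas phase that comes to 37.6 kcal/mol. Changing the standard state leads to a barrier in free energy (harmonic, 1 M) above the separated molecules at ωB97M-V/def2-TZVP//B3LYP-D3(BJ)/def2-SVP in the gas phase that comes to 34.8 kcal/mol. The low-mode version of that count stands at a barrier in free energy (low modes after Grimme, 1 M) above the separated molecules at ωB97M-V/def2-TZVP//B3LYP-D3(BJ)/def2-SVP in the gas phase that comes to 35.7 kcal/mol.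

So far every barrier has started from the separated molecules. The two partners also form a complex at the reactant end of the path, and that minimum is a zero of its own. The calculation then has a barrier in electronic energy above the complex of the two partners at ωB97M-V/def2-TZVP//B3LYP-D3(BJ)/def2-SVP in the gas phase that comes to 27.9 kcal/mol. The enthalpy count yields a barrier in enthalpy above the complex of the two partners at ωB97M-V/def2-TZVP//B3LYP-D3(BJ)/def2-SVP in the gas phase that comes to 26.6 kcal/mol. The free-energy count yields a barrier in free energy (harmonic, 1 M) above the complex of the two partners at ωB97M-V/def2-TZVP//B3LYP-D3(BJ)/def2-SVP in the gas phase that comes to 32.3 kcal/mol.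

What remains is where the step leads. The path has a reaction energy in electronic energy between the minima at the two ends of the path at ωB97M-V/def2-TZVP//B3LYP-D3(BJ)/def2-SVP in the gas phase that comes to -97.3 kcal/mol. The same path has a reaction energy in electronic energy between the minima at the two ends of the path at B3LYP-D3(BJ)/def2-SVP in the gas phase that comes to -93.3 kcal/mol. The two sides have a reaction energy in electronic energy between the separate, relaxed molecules of the two sides at ωB97M-V/def2-TZVP//B3LYP-D3(BJ)/def2-SVP in the gas phase that comes to -99.5 kcal/mol. The blind forecast of -72.0 kcal/mol for the reaction energy in electronic energy between the separate, relaxed molecules of the two sides at ωB97M-V/def2-TZVP//B3LYP-D3(BJ)/def2-SVP in the gas phase lies 27.5 kcal/mol over the calculated value.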